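The azide `Fc1ccc([N:1]=[N+:8]=[N-:3])cc1` carries the fluorine-bearing aryl ring on N1, N3 is the terminal nitrogen with no substituent, and N8 stands between them with the formal positive charge. The alkyne `CS[C:5]#[CH:2]` has the methylthio group on C5, while C2 carries a hydrogen. Each end of the azide must bond to one end of the triple bond, so two orientations are open. On the substituted carbon at substituted nitrogen path, `Fc1ccc([N:1]=[N+:8]=[N-:3])cc1.CS[C:5]#[CH:2]>>CS[c:5]1[n:1](-c2ccc(F)cc2)[n:8][n:3][cH:2]1`, N1-C5 and N3-C2 form, giving `CSc1cnnn1-c1ccc(F)cc1`, in which the carbon with the methylthio group is bonded to the aryl-bearing nitrogen. On the substituted carbon at terminal nitrogen path, `Fc1ccc([N:1]=[N+:8]=[N-:3])cc1.CS[C:5]#[CH:2]>>CS[c:5]1[n:3][n:8][n:1](-c2ccc(F)cc2)[cH:2]1`, N1-C2 and N3-C5 form, giving `CSc1cn(-c2ccc(F)cc2)nn1`, in which that carbon is bonded to the former terminal nitrogen. Both products contain a ring of five atoms, three nitrogens and two carbons. The drawn structures fix the bonds and leave the heights of the two barriers open.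

The forecaster reasoned that the sulfur lone pair would donate into the triple bond and make C2 the electron-rich carbon and C5 the electron-poor one. It reasoned that N3 would be the electrophilic end of the azide. The forecaster thought that joining N3 to C2 would pair that electrophilic end with the electron-rich carbon, and that joining N3 to C5 would be a mismatch that should raise the barrier. The forecaster judged that placing the methylthio group beside the aryl ring should matter less than that mismatch. The forecaster expected that the substituted carbon at substituted nitrogen path would have the lower barrier.

Energies are given in electronic energy at ωB97M-V/def2-TZVP//B3LYP-D3(BJ)/def2-SVP in the gas phase and a barrier is counted from the separated molecules, unless something else is named. As for the two barriers, the blind forecast that the substituted carbon at substituted nitrogen path would have the lower barrier does not hold: the barrier in electronic energy above the separated molecules at ωB97M-V/def2-TZVP//B3LYP-D3(BJ)/def2-SVP in the gas phase on the substituted carbon at substituted nitrogen path, 18.8 kcal/mol, and that on the substituted carbon at terminal nitrogen path, 18.7 kcal/mol, are about the same.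

The next question is what the two saddle points look like. By bond order is meant the Wiberg bond order in the IAO basis, by charge the IAO charge, at B3LYP-D3(BJ)/def2-SVP. On the substituted carbon at substituted nitrogen path the reacting atoms form a ring of five atoms at the transition state. For the two new bonds of that structure, N3-C2 at the transition state of the substituted carbon at substituted nitrogen path, 2.07 Å, is shorter than N1-C5, 2.28 Å. Turning to the other orientation, N1-C2 at the transition state of the substituted carbon at terminal nitrogen path, 2.15 Å, is shorter than N3-C5, 2.23 Å. In that same structure, N1-C2 and N3-C5 are about equally far along at the transition state of the substituted carbon at terminal nitrogen path. The position of each saddle point along its path can be placed as well: the transition state is early in both paths.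

With these geometries in view, the gap between the two barriers is the next quantity. The barrier in electronic energy above the separated molecules at ωB97M-V/def2-TZVP//B3LYP-D3(BJ)/def2-SVP in the gas phase of the substituted carbon at terminal nitrogen path and that of the substituted carbon at substituted nitrogen path lie 0.1 kcal/mol apart, which counts as about the same. The substituted carbon at terminal nitrogen path and the substituted carbon at substituted nitrogen path lie too close to name a winner. The two ring products come next. For this pair, the reaction energy in electronic energy between the separate, relaxed molecules of the two sides at ωB97M-V/def2-TZVP//B3LYP-D3(BJ)/def2-SVP in the gas phase on the substituted carbon at substituted nitrogen path, -71.2 kcal/mol, and that on the substituted carbon at terminal nitrogen path, -71.3 kcal/mol, are about the same.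

The atoms that carry the new bonds can also be set side by side. At the nitrogen ends, the two paths are about the same in the charge on N1 and the charge on N3, all at the transition state. On the path that joins N1 to C5, the saddle point carries a charge of -0.18 e on C5 at the transition state of the substituted carbon at substituted nitrogen path and a charge of -0.24 e on C2. With the bonds paired the other way, the saddle point carries a charge of -0.22 e on C2 at the transition state of the substituted carbon at terminal nitrogen path and a charge of -0.21 e on C5.

A last pair of barriers comes from the method used for the geometries. The barrier in electronic energy above the separated molecules at B3LYP-D3(BJ)/def2-SVP in the gas phase on the substituted carbon at substituted nitrogen path, 12.4 kcal/mol, and that on the substituted carbon at terminal nitrogen path, 13.3 kcal/mol, are about the same.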